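How high is the barrier in this step? Here it is, a ruthenium hydride meeting a ketone: `C[C@@H]1CCC[C@]2(C)[C@@H]([OH:7])C[C@H](C(C)(C)O)[C@H]2[C:5]1=[O:1].[RuH:8]<-1<-2<-3<-4<-56(<-[NH2:4]CC[N]6S(=[O:6])(=O)c6ccc(C)cc6)<-[cH]6[cH]1[cH]2[cH]3[cH]5[cH]46>>C[C@@H]1CCC[C@]2(C)[C@@H]([OH:7])C[C@H](C(C)(C)O)[C@H]2[C@@H:5]1[OH:1].[Ru:8]<-1<-2<-3<-4<-56([N](CC[NH:4]6)S(=[O:6])(c6ccc(cc6)C)=O)<-[cH]6[cH]1[cH]2[cH]3[cH]4[cH]65`

Behind both energies and geometries stands a neural network potential, OrbMol v2. An arrow in the drawing marks a ligand atom that lends electrons to the metal, and neighbouring carbons with arrows are held side-on as one unit. In the starting complex Ru8 carries benzene and a tosylated ethylenediamine. The hydride H8 sits on Ru8, and the proton H4 sits on N4, the amine end of that diamine. The other end of the diamine carries the sulfonyl group with its oxygen O6. In the ketone, the carbon C5 holds O1 and belongs to a seven-membered ring fused to a five-membered ring. A methyl group sits on the carbon next to C5, and another sits at the ring fusion. The five-membered ring carries a hydroxyl group with H7 and a side chain ending in a tertiary alcohol. The change drawn is a transfer of two hydrogens, one from ruthenium and one from nitrogen, to a carbonyl group. In the drawing C5-H8 and O1-H4 form while Ru8-H8 and N4-H4 break. This is a single step of the cycle, from a complex treated as already formed.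

The drawing leaves several things open. Do the partners stay together or drift apart? Where is the hydride at the top of the pass, on carbon or on the metal? Does the proton travel with it, or does it wait? How far does H7 stand from O6 along the way? And what does the whole step cost?

Take the two ends first. At the start and at the end the two molecules lie together as one complex. No bond lengths are given for the start and the end, as too few were checked.

Now the hydride. C5-H8 is 1.27 Å at the saddle, and Ru8-H8 is 1.92 Å at the saddle. Next comes the proton H4. N4-H4 is 1.17 Å at the saddle, and O1-H4 measures 1.32 Å in the transition state. At the saddle point the hydride lies nearer to carbon than to the metal but still bridges both, and the proton is on the move. Two bonds of the frame come next. At the transition state O1-C5 is 1.32 Å, and Ru8-N4 is 2.09 Å at the saddle. Each hydrogen also has its own path between its two partners. The angle Ru8-H8-C5 is 148° at the saddle, and the angle N4-H4-O1 is 163° in the transition structure. A stop on the way, at an ion pair in which only the hydride has moved, is not ruled out by this method, and it would mean a second saddle point. One last look goes to the hydroxyl group on the five-membered ring and the sulfonyl group. The distance H7···O6 is 2.1 Å before the step, 3.7 Å in the transition state and 3.9 Å after the step.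

That leaves the energies. OrbMol v2 imitates ωB97M-V/def2-TZVPD, and a small network taught at that level on similar steps corrected its electronic energies. Zero-point energy is not part of the electronic energies, while a hydrogen moves in this step. The zero is the starting form, with gas-phase electronic energy. To answer the first question, the path runs over a saddle point 25.1 kcal/mol above the start. One conformer and arrangement of the partners was followed, and a lower one is not ruled out. Counted from the start, the final form is 10.8 kcal/mol higher.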